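Which bonds does `CO[C:4](=[O:1])[N-:9][N+:7]#[C:5]C(F)(F)F>>CO[c:4]1[o:1][c:5](C(F)(F)F)[n:7][n:9]1` have to make and break among C4, O1, C5, N7 and N9?

As drawn, from left to right, this step is a ring closure of an N-acyl nitrile imine to a 1,3,4-oxadiazole.

The ring closes through the carbonyl oxygen of the alkoxycarbonyl group on nitrogen, not through that group's alkoxy oxygen.

C5-O1 is the one bond to make. It is new on the product side, where it joins the carbonyl oxygen to the terminal carbon of the chain. Nothing has to be broken outright: each pair of these atoms bonded in the reactant is still bonded in the product.

What becomes of the multiple bonds in the drawing? C5-N7 is a triple bond in the reactant and a double bond in the product. C4-O1 drops to a single bond. N9-C4 rises to a double bond.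

What is each molecule, then? The reactant is an open chain that carries a formal negative charge on N9 and a formal positive charge on N7. The product is a neutral molecule built on a five-membered ring of two carbons, two nitrogens and one oxygen, and the two formal charges are gone.

What stands on the two ring carbons? C5 carries the trifluoromethyl group, and C4 carries the methoxy group.

Both reaction energies are taken between the reactant and the product, each at its lowest located minimum, the reactant side's energy being taken off the product side's; energies, geometries and harmonic frequencies alike come from B3LYP-D3(BJ)/def2-SVP, gas phase; throughout this class one molecule becomes another.

For this step the calculation gives a reaction energy of -25.7 kcal/mol in electronic energy and of -24.3 kcal/mol with zero-point energy: its correction is +1.4 kcal/mol.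

Zero-point energy is what vibrations hold even at absolute zero; no molecule is gained or lost here, so the correction reflects stiffer or softer vibrations, not more or fewer of them.

Taking every class together, over 14,077 computed steps in which one molecule becomes another, none larger than 26 non-hydrogen atoms, around a median of 0.0 kcal/mol, four in five of the corrections lie from -0.9 kcal/mol to +1.8 kcal/mol; for any such step of a class not counted here the electronic reaction energy stands as the estimate; margin 1.8 kcal/mol.

In this class by itself 134 steps are counted: a median correction of +1.6 kcal/mol, with four in five from +1.5 kcal/mol to +1.9 kcal/mol; this step lies under that range.

For a further step of the class: add 1.6 kcal/mol to its electronic reaction energy to obtain the one with zero-point energy; margin 0.3 kcal/mol, that range's farthest reach from its median; the margins told here describe the correction's spread, not the reaction energy's accuracy.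

On this step the coarser rule adds nothing: -25.7 kcal/mol against -24.3 kcal/mol computed, 1.4 kcal/mol apart, inside the coarser rule's margin of 1.8 kcal/mol.

The class's rule, worked likewise: -25.7 kcal/mol plus 1.6 kcal/mol gives -24.1 kcal/mol, 0.2 kcal/mol from the computed -24.3 kcal/mol, inside the class's margin of 0.3 kcal/mol; of the two the class's rule lands nearer; a step beyond the end of the class's range that lies nearer the median can still lie inside the class's margin, which is that range's longer side. On the same geometries the more reliable ωB97M-V/def2-TZVP gives this step an electronic reaction energy of -36.3 kcal/mol.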